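How high is the barrier for this step, and from where do we count it?

Let's start with the groups on the drawing: `COC(=O)[CH:8]=[N+:2]=[N-:4].O=C(C(F)(F)F)[C:3]1=[CH:7]CCC1>>COC(=O)[C@@H:8]1[N:2]=[N:4][C@@H:7]2CCC[C@:3]12C(=O)C(F)(F)F`. C8 carries one hydrogen and the ester group, and it is bonded to N2, which is bonded to the terminal nitrogen N4. The trifluoroacetyl group stands on C3, and C3 is double-bonded to C7, which carries one hydrogen. The alkene lies in a five-membered carbon ring. On the product side, C8-C3 and N4-C7 are new bonds, while C3-C7 and C8-N2 each drop to a single bond.

The step drawn here, read from left to right, is a 1,3-dipolar cycloaddition of a diazo compound to an alkene.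

From the structures alone, what would one expect? The forecaster reasoned that C8 should be the nucleophilic end of the dipole. It thought the trifluoroacetyl group should leave the alkene electron-poor, which would help the pace. It expected C8 to prefer C7, so the link drawn to C3 would be a weaker orbital match. The forecaster argued that the acyl and ester groups around the forming C8-C3 bond would push the barrier up. It thought a trisubstituted cyclic alkene should be less reactive than a terminal one. The forecaster concluded that the barrier should stand above that of a well matched pair. For the overall energy, the forecaster reasoned that trading pi bonds for sigma bonds should release energy. It expected the fused ring, the quaternary centre at C3 and the lost conjugation of the trifluoroacetyl group to claw some of that back.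

Now for the calculation. From here on, energies are given in electronic energy at ωB97M-V/def2-TZVP//B3LYP-D3(BJ)/def2-SVP in the gas phase and a barrier is counted from the separated molecules, unless something else is named. The calculation gives a barrier of 16.7 kcal/mol in electronic energy above the separated molecules at ωB97M-V/def2-TZVP//B3LYP-D3(BJ)/def2-SVP in the gas phase. The blind forecast of 21.0 kcal/mol for the barrier in electronic energy above the separated molecules at ωB97M-V/def2-TZVP//B3LYP-D3(BJ)/def2-SVP in the gas phase came out 4.3 kcal/mol too high.

You asked about the starting point, and there is a second candidate. The two partners can sit together in a complex, and that minimum at the reactant end of the path is a starting point of its own. That choice yields a barrier of 23.0 kcal/mol in electronic energy above the complex of the two partners at ωB97M-V/def2-TZVP//B3LYP-D3(BJ)/def2-SVP in the gas phase. The distance between the two zeros can be stated as well: counted from the complex of the two partners the barrier in electronic energy at B3LYP-D3(BJ)/def2-SVP in the gas phase is 10.0 kcal/mol higher than counted from the separated molecules. The depth of the complex is no sharp number here: in a double-zeta basis close partners borrow each other's basis functions, and that lowers both the complex and the transition state by a few kcal/mol against the separated molecules.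

Now keep the geometries and change the level. The barrier in electronic energy above the separated molecules in the gas phase, always with the saddle point and the minima on both sides as optimised at B3LYP-D3(BJ)/def2-SVP, comes to 10.8 kcal/mol at B3LYP-D3(BJ)/def2-SVP, 9.8 kcal/mol at B3LYP-D3(BJ)/6-31G(d), 10.2 kcal/mol at PBE0-D3(BJ)/def2-SVP, 14.0 kcal/mol at ωB97X-D/def2-SVP and 16.7 kcal/mol at ωB97M-V/def2-TZVP. Within that series, set against B3LYP-D3(BJ)/def2-SVP, PBE0-D3(BJ)/def2-SVP//B3LYP-D3(BJ)/def2-SVP moves the barrier, counted from the separated molecules, by 0.6 kcal/mol: the two values count as about the same; both barriers are in electronic energy in the gas phase. Next in the series, set against B3LYP-D3(BJ)/def2-SVP, ωB97X-D/def2-SVP//B3LYP-D3(BJ)/def2-SVP raises the barrier, counted from the separated molecules, by 3.2 kcal/mol; both barriers are in electronic energy in the gas phase.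

Finally, where does the step lead? The two sides differ by a reaction energy of -27.8 kcal/mol in electronic energy between the separate, relaxed molecules of the two sides at ωB97M-V/def2-TZVP//B3LYP-D3(BJ)/def2-SVP in the gas phase. The blind forecast of -30.0 kcal/mol for the reaction energy in electronic energy between the separate, relaxed molecules of the two sides at ωB97M-V/def2-TZVP//B3LYP-D3(BJ)/def2-SVP in the gas phase came out 2.2 kcal/mol too low. The path itself has a reaction energy of -21.5 kcal/mol in electronic energy between the minima at the two ends of the path at ωB97M-V/def2-TZVP//B3LYP-D3(BJ)/def2-SVP in the gas phase. The same path also has a reaction energy of -13.5 kcal/mol in electronic energy between the minima at the two ends of the path at B3LYP-D3(BJ)/def2-SVP in the gas phase.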